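Student: In `C=[C:3]=[CH:5][C:1](=[O:6])[CH:9](C)C>>C=[C:3]([CH:5]=[C:1]=[O:6])[CH:9](C)C`, which bonds have to change, and how high is the climb for moving an isopropyl group like this?

Tutor: Read the drawing of the reactant `C=[C:3]=[CH:5][C:1](=[O:6])[CH:9](C)C` before anything else. C1 is a carbonyl carbon, double-bonded to O6. On one side it carries C9, the methine carbon of an isopropyl group with two methyl groups on it. On the other side it carries C5, a carbon with one hydrogen. C5 is double-bonded to C3, and C3 is double-bonded to a terminal methylene group, so C3 is the central carbon of an allene. Now the product `C=[C:3]([CH:5]=[C:1]=[O:6])[CH:9](C)C`. There C9 sits on C3, and C1 has only C5 and O6 as neighbours. Two bonds do the main work: C9-C3 forms and C9-C1 breaks. The rest is read off the drawings as well: C1-C5 rises to a double bond and C5-C3 drops to a single bond. The atoms C9, C1, C5 and C3 make up a ring of four atoms at the transition state.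

What would one expect from the structures alone? The forecaster reasoned that an alkyl shift in so small a ring should be costly, since the migrating carbon would have to bridge both termini with poor overlap. The forecaster thought that the secondary carbon would help to carry whatever charge or radical character gathers on C9. It reasoned that the carbonyl oxygen would take up electron density as the old bond loosens. The forecaster judged the two sides to be close in energy, so that the bridging geometry should govern the barrier. Both partial bonds were expected to be long, with the breaking one the shorter of the two, because the acyl carbon was thought to keep hold of the migrating group. In bond order, the forecaster expected the breaking bond to be further along than the forming one.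

Now the saddle point. In the geometry that the calculation gives, C9-C1 at the transition state, 2.16 Å, is shorter than C9-C3, 2.22 Å. On the forming bond: the blind forecast of 2.25 Å for C9-C3 at the transition state was 0.03 Å too long, which counts as a hit. On the breaking bond: the forecast of 2.10 Å for C9-C1 was 0.06 Å too short, which counts as a hit.

How far has each bond come? A word on terms: by bond order is meant the Wiberg bond order in the IAO basis, by charge the IAO charge, at B3LYP-D3(BJ)/def2-SVP on the data set's geometries. The calculation gives a C9-C3 bond order of 0.38 at the transition state and a C9-C1 bond order of 0.36. As shares of the whole change: C9-C3 stands at 38% of its change in bond order, and C9-C1 stands at 63% of its change in bond order. On the two changing bonds: the blind forecast that C9-C1 would be further along than C9-C3 at the transition state has the numbers leaning in its favour: they put C9-C1 ahead, though not by enough on every measure for a firm call. On where the saddle point lies between the two sides: the transition state is central.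

Does C9 carry charge while it bridges? The calculation gives a charge of -0.19 e on C9 at the transition state, next to a charge of 0.40 e on C1.

Now your second question, which needs a convention: energies are given in electronic energy at B3LYP-D3/TZVP in the gas phase, unless something else is named, and a barrier is counted from the reactant as the data set optimised it on its own. The energies are the RGD1 data set's own, at B3LYP-D3/TZVP; the set assigned the saddle point to this reaction with a trained classifier and reports no path followed from it at a DFT level; bond orders and charges are ours, at B3LYP-D3(BJ)/def2-SVP on the data set's geometries. For the shift of the isopropyl group the calculation gives a barrier in electronic energy at B3LYP-D3/TZVP in the gas phase (above the reactant as the data set optimised it on its own) that comes to 75.3 kcal/mol. On that height: the blind forecast of 38.0 kcal/mol for the barrier in electronic energy at B3LYP-D3/TZVP in the gas phase (above the reactant as the data set optimised it on its own) was 37.3 kcal/mol too low. For the two sides set against each other, the calculation gives a reaction energy in electronic energy at B3LYP-D3/TZVP in the gas phase (between the molecules of the two sides, each as the data set optimised it on its own) that comes to -6.1 kcal/mol. At this level the calculation makes the shift more downhill than the forecast of two sides close in energy suggested. For the way back it gives a reverse barrier of 81.4 kcal/mol in electronic energy at B3LYP-D3/TZVP in the gas phase (above the product as the data set optimised it on its own).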